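How do I read the step `[CH:3]#[N+:1][NH-:6].C[C:2](C=O)=[CH2:5]>>C[C@:2]1(C=O)[CH:3]=[N:1][NH:6][CH2:5]1`: which bonds change, and how high is its barrier?

Start with the bonds that have to be made: C3-C2 and N6-C5 are absent on the left and present on the right. Two other bonds change in the drawing without breaking: C3-N1 is a triple bond on the left and a double bond on the right, and C2-C5 drops to a single bond.

The step drawn here, read from left to right, is a 1,3-dipolar cycloaddition of a nitrile imine to an alkene.

Now take the molecules one at a time. The nitrile imine `[CH:3]#[N+:1][NH-:6]` is a chain of three atoms, C3, N1 and N6, with hydrogens on its two ends. C3 carries one hydrogen and is joined to N1 by the triple bond. N1 carries the formal positive charge and no hydrogen. N6 carries one hydrogen and the formal negative charge. The N1-N6 bond is drawn single on both sides of the reaction.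

The alkene `[CH2:5]=[C:2](C)C=O` has its double bond between C2 and C5. C5 is a methylene end with two hydrogens. C2 bears a methyl group and an aldehyde group, and neither group has a bond that changes as drawn. The pairing as drawn joins the carbon end of the chain to the substituted alkene carbon, and the nitrogen end of the chain to the methylene end.

At the saddle point the reacting atoms C2, C3, N1, N6 and C5 form a ring of five atoms, and the aldehyde's carbonyl group there is s-trans to the reacting C2-C5 double bond.

The product `C[C@:2]1(C=O)[CH:3]=[N:1][NH:6][CH2:5]1` holds a five-membered ring, closed by the new bonds C3-C2 and N6-C5. C2 now bears the methyl group, the aldehyde group, C3 and C5, and it is drawn with a defined configuration. C3 bears its hydrogen and a double bond to N1, N6 bears its hydrogen, and the drawing has no formal charges.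

Both barriers count from the separated molecules, at B3LYP-D3(BJ)/def2-SVP, with geometries and harmonic frequencies of that level, as ideal gases at 298.15 K and 1 atm each; in this class two molecules meet at the saddle point. The Gibbs free energy of activation is the electronic barrier plus the changes in zero-point energy and thermal enthalpy, plus the entropy term, which is minus the temperature times the change in entropy. This reaction's barrier: 2.7 kcal/mol in electronic energy, 15.7 kcal/mol in free energy; the correction is +13.0 kcal/mol. By itself the entropy term is +12.3 kcal/mol: two molecules that moved freely are one unit at the saddle point, and that motion is now vibration. Over 176 counted reactions of the class: a median of +13.2 kcal/mol, +12.5 kcal/mol to +14.3 kcal/mol for four in five; here it lies inside that range. What to try on a further reaction of the class: add 13.2 kcal/mol, allow a margin of 1.1 kcal/mol; at least four cases in five stayed inside that. Here: 2.7 kcal/mol plus 13.2 kcal/mol makes 15.9 kcal/mol, against 15.7 kcal/mol computed: 0.2 kcal/mol apart, inside the margin.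

How often such an estimate holds was counted on some computed cases of the class; for further cases it may hold less often.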